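Take `COC(=O)[CH:2]=[N+:7]=[N-:5].C[C:4]#[C:9]Br>>COC(=O)[C@@H:2]1[N:7]=[N:5][C:9](Br)=[C:4]1C` and name the bonds that have to be made and broken. C2-C4 and N5-C9 are the two that form; none breaks outright, and no atom leaves. As drawn, from left to right, this step is a 1,3-dipolar cycloaddition of a diazo compound to an alkyne.

What are you looking at on the left? The diazo compound, `COC(=O)[CH:2]=[N+:7]=[N-:5]`, holds a chain of three reacting atoms: C2, N7 and N5. C2 carries one hydrogen and the methyl ester group, and a double bond joins it to N7. N7 bears the formal positive charge, and N5, at the end of the chain, bears the formal negative charge. And the partner? The alkyne `C[C:4]#[C:9]Br` brings two reacting atoms, C4 and C9, joined by a triple bond. C4 carries a methyl group and C9 carries the bromine.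

Now read the arrow with me. Which end of the chain goes to which alkyne carbon? As drawn, C2 joins the carbon with the methyl group, C4, and N5 joins the carbon with the bromine, C9. What becomes of the bonds already there? C2-N7 drops to a single bond. C4-C9 drops to a double bond. N7-N5 is drawn as a double bond on both sides of the arrow, and the formal charges are gone from N7 and N5.

The product, `COC(=O)[C@@H:2]1[N:7]=[N:5][C:9](Br)=[C:4]1C`, is a five-membered ring closed by the two new bonds. C2 now bears its hydrogen, the ester group, N7 and C4, all through single bonds, and it is drawn as a stereocentre.

Counted from the separated molecules: electronic energies, gas phase, geometries from B3LYP-D3(BJ)/def2-SVP throughout. This step's barrier is 16.6 kcal/mol at B3LYP-D3(BJ)/def2-SVP and 20.7 kcal/mol at ωB97M-V/def2-TZVP: it moves by +4.1 kcal/mol. The 226 steps of its class computed alike show +3.7 kcal/mol in the median for that change, eight of ten between +2.8 kcal/mol and +6.4 kcal/mol: this step lies inside that span. For a next step of this class computed alike: add the class's median to the barrier at B3LYP-D3(BJ)/def2-SVP and allow for 2.7 kcal/mol: so near the sum came to the barrier at ωB97M-V/def2-TZVP in eight of ten or more of these steps. For this step too the sum came within the allowance: 20.3 kcal/mol, 0.4 kcal/mol from its barrier at ωB97M-V/def2-TZVP.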